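As drawn, `C=CC[N+:6](=[CH2:8])[O-:3].CC(C)[C:7]#[CH:5]>>C=CC[N:6]1[CH2:8][C:7](C(C)C)=[CH:5][O:3]1` carries an allyl group on N6 and an isopropyl group on C7, while the two remaining carbon atoms that react, C8 and C5, bear hydrogen alone. The nitrone `C=CC[N+:6](=[CH2:8])[O-:3]` has three reacting atoms in a row: C8, N6 and O3. C8 is a methylene end, doubly bonded to N6. N6 carries the formal positive charge and has three neighbours: C8, O3 and the methylene carbon of the allyl group. O3 carries the formal negative charge and has N6 as its sole neighbour. The carbon-carbon double bond of the allyl group is separated from N6 by that methylene carbon, stands outside the set of reacting atoms, and is drawn unchanged in the product. The alkyne `CC(C)[C:7]#[CH:5]` offers its two triply bonded carbon atoms. C5 is the terminal one, with a single hydrogen. C7 is the internal one, joined to the branching carbon of the isopropyl group, which bears two methyl groups and one hydrogen. As drawn, from left to right, this step is a 1,3-dipolar cycloaddition of a nitrone to an alkyne.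

Two bonds form between the partners. C8-C7 forms between the methylene end and the isopropyl-bearing carbon, and O3-C5 forms between the oxygen and the hydrogen-bearing carbon. Both new bonds close in the same step. Within the nitrone, C8-N6 drops to a single bond, and within the alkyne, C7-C5 drops to a double bond. No bond breaks as drawn, and N6 and O3 remain joined. The product `C=CC[N:6]1[CH2:8][C:7](C(C)C)=[CH:5][O:3]1` carries no formal charge on any atom. Its ring runs from N6 through C8, C7, C5 and O3 and back to N6. In it, N6 has three single bonds, to C8, to O3 and to the allyl group, and O3 has two, to N6 and to C5. C8 is still a methylene carbon, now singly bonded to N6 and to C7. C7 keeps the isopropyl group and C5 keeps its hydrogen, and these two carbon atoms share the double bond of the ring. At the saddle point the reacting atoms form a ring of five atoms: N6, C8, C7, C5 and O3.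

Counted from the complex of the two partners, the energies are electronic, at B3LYP-D3(BJ)/def2-SVP in the gas phase; how far a bond has come is measured by the share made of its change in Wiberg bond order from end to end of the path. 16.1 kcal/mol up to the saddle point, -43.3 kcal/mol from end to end of the path. At the saddle point C8-C7 measures 2.17 Å (bond order 0.35) and O3-C5 measures 2.13 Å (bond order 0.32). There the two forming bonds have come 32% of their way on the mean; in its class, 223 steps computed alike, the median is 31% and eight of ten lie between 28% and 33%: this step lies at the upper edge of that span, within a point of its end. These steps split at their median reaction energy, -43.3 kcal/mol: the more downhill half has its saddle points at a median of 29%, the other half at 32%: in this class the bonds have come less far at the saddle points of the more downhill steps; this step is of the more downhill half. Beside two other classes computed alike, from the most downhill on, each with its median reaction energy and the median of how far the bonds have come at its saddle points: this step's own class, 223 steps: -43.3 kcal/mol, 31%; 90 steps of the kind a [3,3]-sigmatropic rearrangement of an allylic imidate to an amide (the Overman type): -19.1 kcal/mol, 45%; 44 steps of the kind a loss of carbon dioxide from a 1,3,4-oxathiazol-2-one to a nitrile sulfide: +8.6 kcal/mol, 62%. In this step's class the bonds have come within 3 points of the class's median in eight of ten or more of the steps: so much to allow for on a next step of the class; less far the more downhill that next step is.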